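Two bonds have to be made in `COC(=O)[C:6](C(C)=O)=[N+:5]=[N-:8].FC(F)(F)[C:2]#[CH:1]>>COC(=O)[C@@:6]1(C(C)=O)[N:5]=[N:8][CH:1]=[C:2]1C(F)(F)F`, and by their labels they are C6-C2 and N8-C1. The step drawn here, read from left to right, is a 1,3-dipolar cycloaddition of a diazo compound to an alkyne.

What are you looking at on the left? One molecule is `COC(=O)[C:6](=[N+:5]=[N-:8])C(C)=O`, a diazo compound whose carbon, C6, carries a methyl ester group and an acetyl group. Its chain runs from C6 through N5 to N8, with a formal plus charge on N5 and a formal minus charge on N8. The other is `[CH:1]#[C:2]C(F)(F)F`, an alkyne in which C1 is the terminal carbon and bears the hydrogen, while C2 bears the trifluoromethyl group.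

And on the right? There you have `COC(=O)[C@@]1(C(C)=O)N=NC=C1C(F)(F)F`, a single molecule with a five-membered ring of three carbons and two nitrogens, and with no formal charges.

What does each new bond join? C6-C2 joins the diazo carbon to the substituted alkyne carbon, and N8-C1 joins the end nitrogen to the terminal alkyne carbon.

Is anything gone? No atom leaves, and no bond is lost outright. C2-C1 drops to a double bond from the triple bond of the alkyne. The double bond from C6 to its nitrogen is drawn single in the product, and C6 now holds four single bonds: to the ester carbon, the acetyl carbon, N5 and C2.

The two levels differ in how the energy is computed, not in the structures: the geometries are those of B3LYP-D3(BJ)/def2-SVP; reaction energies are differences between the separate, relaxed molecules of the two sides; the comparison is of electronic energies in the gas phase. This step's reaction energy is -33.9 kcal/mol at B3LYP/def2-SVP and -42.2 kcal/mol at B3LYP-D3(BJ)/def2-SVP; the shift is -8.3 kcal/mol. Among the 479 steps counted for this class, shifts run from -9.5 kcal/mol to -5.5 kcal/mol in eight cases of ten, with a median of -7.3 kcal/mol; this step is among those counted and lies inside that span. With a further step of this class in hand, the class's rule gives that step's reaction energy at B3LYP-D3(BJ)/def2-SVP as the one at B3LYP/def2-SVP less 7.3 kcal/mol, give or take 2.2 kcal/mol, as far as that span reaches from the median; it is the shift's spread that the margin measures: how near either level comes to the true value is another matter. Applied to this step, the rule turns -33.9 kcal/mol into -41.2 kcal/mol (less 7.3 kcal/mol); at B3LYP-D3(BJ)/def2-SVP the calculation gives -42.2 kcal/mol; the two values lie 1.0 kcal/mol apart, inside the margin.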